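What does this step do to its atoms, and how far apart do its barriers lie in two kinds of calculation?

Start with what stands on and next to the reacting atoms in `COC[C@H:2]1[CH:9]=[CH:3][CH2:1][N:5]=[N:7]1>>COC/[CH:2]=[CH:9]/[CH:3]=[CH2:1].[N:5]#[N:7]`. C2 carries a methoxymethyl group and one hydrogen, and it is the one stereocentre of the molecule. C1 is a methylene carbon with two hydrogens and no other group. C9 and C3 each carry one hydrogen, and N5 and N7 carry none. The step drawn here, read from left to right, is a retro-Diels-Alder loss of dinitrogen from a 3,6-dihydropyridazine to a diene.

The reactant `COC[C@H:2]1[CH:9]=[CH:3][CH2:1][N:5]=[N:7]1` is a six-membered ring of four carbons and two nitrogens. Going round it from the stereocentre, the ring runs C2, C9, C3, C1, N5, N7 and back to C2. It holds two double bonds, C9-C3 between carbons and N5-N7 between the nitrogens. Each nitrogen is bonded to one saturated carbon: N7 to C2 and N5 to C1. The methoxymethyl group is attached through its methylene carbon, and its oxygen lies two bonds from C2, outside every bond that changes.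

Two bonds break in this step: C2-N7 and C1-N5. These two bonds are what joins the nitrogens to carbon. The nitrogen pair leaves as the separate molecule `[N:5]#[N:7]`, in which N5-N7 is a triple bond. C9-C3 drops to a single bond, while C2-C9 and C3-C1 each rise to a double bond. What is new in the diene `[CH2:1]=[CH:3]/[CH:9]=[CH:2]/COC` is an open chain: C1 is now a terminal methylene with its two hydrogens, and C2 keeps its hydrogen and the methoxymethyl group, with the stereocentre gone and the C2-C9 double bond drawn trans.

Geometries from B3LYP-D3(BJ)/def2-SVP; on them electronic energies in the gas phase, barriers from the reactant at its lowest located minimum. Between B3LYP-D3(BJ)/def2-SVP and B3LYP-D3(BJ)/def2-TZVP this step's barrier moves by -1.7 kcal/mol: from 8.4 kcal/mol to 6.7 kcal/mol. The 326 steps of its class computed alike show -1.7 kcal/mol in the median for that change, eight of ten between -2.0 kcal/mol and -1.2 kcal/mol: this step lies inside that span. In eight of ten or more of these steps the class's median, added to the barrier at B3LYP-D3(BJ)/def2-SVP, gave the barrier at B3LYP-D3(BJ)/def2-TZVP to within 0.5 kcal/mol: on a next step of the class computed alike allow for that much. Held against this step: the sum, 6.7 kcal/mol, lies 0.0 kcal/mol from the barrier at B3LYP-D3(BJ)/def2-TZVP, 6.7 kcal/mol: inside the allowance.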